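How high is the barrier of the step `CO[c:5]1nc[cH:6][n:4][n:1]1.Fc1ccc(C[C:7]#[CH:2])cc1>>CO[c:5]1nc[cH:6][c:7](Cc2ccc(F)cc2)[cH:2]1.[N:4]#[N:1]`, and which number is meant by that word?

C5-C2 and C6-C7 have to be made, and C5-N1 and N4-C6 have to be broken. C5 carries the methoxy group of the six-membered ring of `CO[c:5]1nc[cH:6][n:4][n:1]1`, and C6 stands across the ring from it. C2 and C7 are the two alkyne carbons of `[CH:2]#[C:7]Cc1ccc(F)cc1`, and C7 bears the methylene group with the fluorinated ring. N1 and N4, bonded to each other, leave the ring as `N#N`, and the new six-membered ring of `COc1cc(Cc2ccc(F)cc2)ccn1` remains. The step drawn here, read from left to right, is a Diels-Alder reaction of a triazine or pyridazine with an alkyne in which dinitrogen leaves in the same kinetic step. From the saddle point the path followed at this level leads down to the aromatic ring and dinitrogen and passes the bicyclic adduct's geometry without stopping at a minimum.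

How high is the saddle point of this step, how does its number move from one kind of energy to the next, and what do other levels and media make of it? In what follows, energies are given in electronic energy at ωB97M-V/def2-TZVP//B3LYP-D3(BJ)/def2-SVP in the gas phase and a barrier is counted from the separated molecules, unless something else is named. The calculation gives the step a 24.4 kcal/mol barrier at ωB97M-V/def2-TZVP//B3LYP-D3(BJ)/def2-SVP in the gas phase, in electronic energy, above the separated molecules.

What do the other kinds of energy make of the same saddle point? Zero-point energy comes first, with a 25.1 kcal/mol barrier at ωB97M-V/def2-TZVP//B3LYP-D3(BJ)/def2-SVP in the gas phase, in electronic energy with zero-point energy, above the separated molecules. Enthalpy brings a 24.5 kcal/mol barrier at ωB97M-V/def2-TZVP//B3LYP-D3(BJ)/def2-SVP in the gas phase, in enthalpy, above the separated molecules. Free energy then gives a 38.8 kcal/mol barrier at ωB97M-V/def2-TZVP//B3LYP-D3(BJ)/def2-SVP in the gas phase, in free energy (harmonic, 1 atm), above the separated molecules. The low-mode treatment brings a 39.7 kcal/mol barrier at ωB97M-V/def2-TZVP//B3LYP-D3(BJ)/def2-SVP in the gas phase, in free energy (low modes after Grimme, 1 atm), above the separated molecules. For a dissolved species, the standard state of a free energy is the fixed concentration at which that species is taken to be present. On that concentration scale the two free energies become a 36.9 kcal/mol barrier at ωB97M-V/def2-TZVP//B3LYP-D3(BJ)/def2-SVP in the gas phase, in free energy (harmonic, 1 M), above the separated molecules and a 37.8 kcal/mol barrier at ωB97M-V/def2-TZVP//B3LYP-D3(BJ)/def2-SVP in the gas phase, in free energy (low modes after Grimme, 1 M), above the separated molecules.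

What do other levels give on the same geometries? Level after level on the same structures (the saddle point and the minima on both sides, from B3LYP-D3(BJ)/def2-SVP), the barrier in electronic energy above the separated molecules in the gas phase reads 21.1 kcal/mol at B3LYP-D3(BJ)/def2-SVP, 25.3 kcal/mol at M06-2X/def2-TZVP, 20.5 kcal/mol at PBE0-D3(BJ)/def2-TZVP, 25.3 kcal/mol at ωB97X-D/6-311+G(d,p) and 24.4 kcal/mol at ωB97M-V/def2-TZVP. Shift by shift, going from B3LYP-D3(BJ)/def2-SVP to M06-2X/def2-TZVP//B3LYP-D3(BJ)/def2-SVP, in electronic energy in the gas phase, raises the barrier, counted from the separated molecules, by 4.2 kcal/mol. In the same way, going from B3LYP-D3(BJ)/def2-SVP to ωB97X-D/6-311+G(d,p)//B3LYP-D3(BJ)/def2-SVP, in electronic energy in the gas phase, raises the barrier, counted from the separated molecules, by 4.2 kcal/mol. On the same footing, going from B3LYP-D3(BJ)/def2-SVP to PBE0-D3(BJ)/def2-TZVP//B3LYP-D3(BJ)/def2-SVP, in electronic energy in the gas phase, moves the barrier, counted from the separated molecules, by 0.6 kcal/mol: the two values count as about the same.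

What does a continuum around the molecules do to the barrier? Going from the gas phase to a conductor-like polarizable continuum model of acetonitrile at B3LYP-D3(BJ)/def2-SVP, in electronic energy, moves the barrier, counted from the separated molecules, by 0.6 kcal/mol: the two values count as about the same, and going from the gas phase to the SMD (solvation model based on density) continuum model of acetonitrile at B3LYP-D3(BJ)/def2-SVP, in electronic energy, raises the barrier, counted from the separated molecules, by 1.9 kcal/mol. The second solvent follows. Going from the gas phase to a conductor-like polarizable continuum model of toluene at B3LYP-D3(BJ)/def2-SVP, in electronic energy, moves the barrier, counted from the separated molecules, by 0.5 kcal/mol: the two values count as about the same, and going from the gas phase to the SMD (solvation model based on density) continuum model of toluene at B3LYP-D3(BJ)/def2-SVP, in electronic energy, raises the barrier, counted from the separated molecules, by 2.4 kcal/mol.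

Where does the step lead? The step has a -91.7 kcal/mol reaction energy at B3LYP-D3(BJ)/def2-SVP in the gas phase, in electronic energy, between the minima at the two ends of the path. It has a -95.4 kcal/mol reaction energy at ωB97M-V/def2-TZVP//B3LYP-D3(BJ)/def2-SVP in the gas phase, in electronic energy, between the minima at the two ends of the path.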